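What has to be made and what has to be broken? The labels on the drawn reaction say it: `C/[CH:8]=[CH:2]/[CH2:5][O:3][c:10]1[cH:9][cH:11][c:1](C(N)=O)[cH:6][cH:7]1>>C[C@@H:8]([CH:2]=[CH2:5])[C@@H:9]1[C:10](=[O:3])[CH:7]=[CH:6][C:1](C(N)=O)=[CH:11]1`. C9-C8 has to form, joining the ring carbon C9 to the chain carbon C8 that bears the methyl group, and O3-C5 has to break, cutting the chain from the oxygen. Is that all the drawing demands? It is not. In the chain, C2-C8 drops to a single bond and C5-C2 rises to a double bond. At the oxygen, C10-O3 rises to a double bond, and the six-membered ring of the product is a ketone. What happens inside that ring? C9-C10 and C9-C11 drop to single bonds, C11-C1 and C6-C7 rise to double bonds, and the amide group stays on C1.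

The step drawn here, read from left to right, is a Claisen-type [3,3]-sigmatropic rearrangement of an allyl vinyl or allyl aryl ether, sulfide or amine.

On which structures do the numbers rest? The saddle point and the minima on both sides were optimised at B3LYP-D3(BJ)/def2-SVP, and every other level here is a single point on those structures. At that saddle point six of the ten labelled atoms form a ring with the chair shape, and a bond that changes lies outside it. Two questions stay open. How high is the barrier, and how far does that number differ from level to level?

Any number needs its terms stated: energies are given in electronic energy at B3LYP-D3(BJ)/def2-SVP in the gas phase and a barrier is counted from the reactant at its lowest located minimum, unless something else is named. What does the geometry's own level give for the climb? The calculation finds a 34.0 kcal/mol barrier at B3LYP-D3(BJ)/def2-SVP in the gas phase, in electronic energy, above the reactant at its lowest located minimum. And what lies between the two ends of the path? Here the step carries a 14.6 kcal/mol reaction energy at B3LYP-D3(BJ)/def2-SVP in the gas phase, in electronic energy, between the reactant and the product, each at its lowest located minimum.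

Now keep the basis set of the geometry and change the functional: what number comes out? The same saddle point carries a 37.8 kcal/mol barrier at PBE0-D3(BJ)/def2-SVP//B3LYP-D3(BJ)/def2-SVP in the gas phase, in electronic energy, above the reactant at its lowest located minimum, and the two ends are separated by a 15.0 kcal/mol reaction energy at PBE0-D3(BJ)/def2-SVP//B3LYP-D3(BJ)/def2-SVP in the gas phase, in electronic energy, between the reactant and the product, each at its lowest located minimum. How far is that from the starting number? Set against B3LYP-D3(BJ)/def2-SVP, PBE0-D3(BJ)/def2-SVP//B3LYP-D3(BJ)/def2-SVP raises the barrier, counted from the reactant at its lowest located minimum, by 3.8 kcal/mol; both barriers are in electronic energy in the gas phase.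

Keep that basis set once again, with a third functional: what then? This time the computed saddle point stands at a 41.9 kcal/mol barrier at ωB97X-D/def2-SVP//B3LYP-D3(BJ)/def2-SVP in the gas phase, in electronic energy, above the reactant at its lowest located minimum, and the ends of the path are separated by a 13.4 kcal/mol reaction energy at ωB97X-D/def2-SVP//B3LYP-D3(BJ)/def2-SVP in the gas phase, in electronic energy, between the reactant and the product, each at its lowest located minimum. What is the distance from the geometry's own level? Set against B3LYP-D3(BJ)/def2-SVP, ωB97X-D/def2-SVP//B3LYP-D3(BJ)/def2-SVP raises the barrier, counted from the reactant at its lowest located minimum, by 7.9 kcal/mol; both barriers are in electronic energy in the gas phase.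

One level remains, and it changes functional and basis set at once: what does it give on these structures? It has a 39.7 kcal/mol barrier at M06-2X/6-311+G(d,p)//B3LYP-D3(BJ)/def2-SVP in the gas phase, in electronic energy, above the reactant at its lowest located minimum, with a 13.9 kcal/mol reaction energy at M06-2X/6-311+G(d,p)//B3LYP-D3(BJ)/def2-SVP in the gas phase, in electronic energy, between the reactant and the product, each at its lowest located minimum between the two ends. And the distance from the starting number? Set against B3LYP-D3(BJ)/def2-SVP, M06-2X/6-311+G(d,p)//B3LYP-D3(BJ)/def2-SVP raises the barrier, counted from the reactant at its lowest located minimum, by 5.7 kcal/mol; both barriers are in electronic energy in the gas phase.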